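`c1ccc([C@H:9]([F:5])[CH2:2][SiH3:8])nc1>>[F:5][SiH3:8].c1ccc([CH:9]=[CH2:2])nc1`

`C1CC([C@@H:9]([F:5])[CH2:2][SiH3:8])C1>>[F:5][SiH3:8].C1CC([CH:9]=[CH2:2])C1`

As drawn, from left to right, either reaction is a four-centre beta-elimination of a 2-substituted ethylsilane.

One group is changed between the two structures: the group on C9 is a 2-pyridyl group in the 2-pyridyl member and a cyclobutyl group in the cyclobutyl member. The 2-pyridyl group is a pyridine ring of six atoms, joined through the ring carbon next to the nitrogen. The cyclobutyl group is a saturated ring of four carbons, joined through one of them. The chain that carries the group is drawn alike in both molecules: C9 holds F5 and one hydrogen and is bonded to the methylene carbon C2, and C2 holds the silyl group through Si8. Fluorine and silicon thus sit on neighbouring carbons. In both reactions the Si8-F5 bond forms, while the Si8-C2 and C9-F5 bonds break. The C2-C9 bond rises to a double bond. The changed group stands directly on C9, an atom that loses its bond to F5 and becomes one end of the new double bond. The bond from the ring to C9 is drawn the same on both sides of the arrow. Silicon and fluorine leave as fluorosilane in both reactions. The other product is the vinyl compound that carries the 2-pyridyl group from the 2-pyridyl member and the cyclobutyl group from the cyclobutyl member.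

All barriers here are electronic energies in the gas phase; two barriers that lie 1.0 kcal/mol or less apart count as too close to call; either member's barrier starts from the reactant at its lowest located minimum; the geometries come from B3LYP-D3(BJ)/def2-SVP for both levels.

At B3LYP/def2-SVP, the 2-pyridyl member has a barrier of 34.4 kcal/mol and the cyclobutyl member one of 34.0 kcal/mol; at 0.4 kcal/mol apart the two are too close to call.

The 2-pyridyl member's barrier stands at 34.8 kcal/mol and the cyclobutyl member's at 33.5 kcal/mol at B3LYP-D3(BJ)/def2-SVP: the two lie 1.3 kcal/mol apart, and the cyclobutyl member has the lower barrier.

The barriers move by +0.4 kcal/mol for the 2-pyridyl member and by -0.5 kcal/mol for the cyclobutyl member between B3LYP/def2-SVP and B3LYP-D3(BJ)/def2-SVP: the gap (the cyclobutyl member's barrier less the 2-pyridyl member's) goes from -0.4 kcal/mol to -1.3 kcal/mol and so moves by 0.9 kcal/mol.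

Across 174 counted pairs of 131 reactions in this class, the same change of level moves a barrier by 0.4 kcal/mol in the median and a pair's gap by 0.4 kcal/mol, sizes without sign; eight of ten gaps move by 0.8 kcal/mol or less; of the 136 pairs whose gap is called at B3LYP/def2-SVP, the order is kept at B3LYP-D3(BJ)/def2-SVP by 131, turned round by none and too close to call for 5; this pair is one of those counted.

Where a further pair of the class comes in, the gap at B3LYP/def2-SVP stands for the gap at B3LYP-D3(BJ)/def2-SVP, give or take 0.8 kcal/mol in eight cases of ten; against a gap's 0.4 kcal/mol, a barrier's own median move is 0.4 kcal/mol: no more; these numbers leave aside how near either level comes to the truth.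

With 0.9 kcal/mol, the move of this pair's gap lies beyond the 0.8 kcal/mol that eight of ten keep; too close to call at B3LYP/def2-SVP, the pair's order is called at B3LYP-D3(BJ)/def2-SVP: the cyclobutyl member has the lower barrier.

How often such an estimate holds was counted on some computed cases of the class; for further cases it may hold less often.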